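Notes to self on the chlorinated diene and the unsaturated aldehyde. All four paths start from the same two molecules: `Cl[C:8]([CH:2]=[CH2:7])=[CH2:5]` and `CC/[CH:3]=[CH:1]/C=O`. On the diene, the two ends are C5 and C7, the chlorine stands on C8, and C2 is the other inner carbon. On the partner, C1 carries the aldehyde group and C3 carries the ethyl group. What differs is which diene end meets which alkene carbon, and then the name, endo or exo.

On the para paths, C7-C1 forms and C5-C3 forms. On the meta paths, C7-C3 forms and C5-C1 forms. Each pairing comes as an endo and an exo path, with the same bonds and a different name. Endo para gives `CC[C@@H:3]1[CH2:5][C:8](Cl)=[CH:2][CH2:7][C@H:1]1C=O`, endo meta gives `CC[C@H:3]1[CH2:7][CH:2]=[C:8](Cl)[CH2:5][C@@H:1]1C=O`, exo meta gives `CC[C@@H:3]1[CH2:7][CH:2]=[C:8](Cl)[CH2:5][C@H:1]1C=O` and exo para gives `CC[C@H:3]1[CH2:5][C:8](Cl)=[CH:2][CH2:7][C@@H:1]1C=O`. The endo and exo products of each pairing are drawn as mirror images, but the hand drawn is arbitrary: each path gives both enantiomers. Whatever the pairing, C2-C8 rises to a double bond, while C7-C2, C8-C5 and C1-C3 each drop to a single bond. The reacting atoms form a ring of six atoms on every path, and the aldehyde's carbonyl group is s-cis to the reacting C1-C3 double bond each time.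

A note for everything below: charges are IAO charges and bond orders are Wiberg bond orders in the IAO basis, at B3LYP-D3(BJ)/def2-SVP. Open questions: how far has each new bond come at each transition state? How high is each barrier? Do the products differ in energy? Can one path be named from the barriers?

Start with endo para, where C5 meets C3 and C7 meets C1. The optimised structure has lengths of 2.52 Å for C7-C1 and 2.07 Å for C5-C3 at the transition state of the endo para path. For the heights from here on, energies are given in electronic energy at ωB97M-V/def2-TZVP//B3LYP-D3(BJ)/def2-SVP in the gas phase, unless something else is named, and a barrier is counted from the separated molecules. This path has a barrier of 19.4 kcal/mol in electronic energy above the separated molecules at ωB97M-V/def2-TZVP//B3LYP-D3(BJ)/def2-SVP in the gas phase on the endo para path.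

Endo meta swaps the pairing, with C7 meeting C3 and C5 meeting C1. Its saddle point shows lengths of 2.08 Å for C7-C3 and 2.46 Å for C5-C1 at the transition state of the endo meta path. This path comes to a barrier of 19.6 kcal/mol in electronic energy above the separated molecules at ωB97M-V/def2-TZVP//B3LYP-D3(BJ)/def2-SVP in the gas phase on the endo meta path.

Exo meta makes the same two bonds under the other name. Here the calculation finds lengths of 2.08 Å for C7-C3 and 2.44 Å for C5-C1 at the transition state of the exo meta path. The path shows a barrier of 19.4 kcal/mol in electronic energy above the separated molecules at ωB97M-V/def2-TZVP//B3LYP-D3(BJ)/def2-SVP in the gas phase on the exo meta path.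

Exo para returns to the para pairing. Its optimised saddle point has lengths of 2.54 Å for C7-C1 and 2.05 Å for C5-C3 at the transition state of the exo para path. This path has a barrier of 18.4 kcal/mol in electronic energy above the separated molecules at ωB97M-V/def2-TZVP//B3LYP-D3(BJ)/def2-SVP in the gas phase on the exo para path.

Now the two para paths side by side: the barrier in electronic energy above the separated molecules at ωB97M-V/def2-TZVP//B3LYP-D3(BJ)/def2-SVP in the gas phase of the exo para path and that of the endo para path lie 0.9 kcal/mol apart, which counts as about the same. For the verdict, the exo para path and the endo para path lie too close to name a winner. Then the remaining pairs. The barrier in electronic energy above the separated molecules at ωB97M-V/def2-TZVP//B3LYP-D3(BJ)/def2-SVP in the gas phase on the exo meta path, 19.4 kcal/mol, and that on the endo para path, 19.4 kcal/mol, are about the same. The barrier in electronic energy above the separated molecules at ωB97M-V/def2-TZVP//B3LYP-D3(BJ)/def2-SVP in the gas phase on the exo para path, 18.4 kcal/mol, is lower than that on the endo meta path, 19.6 kcal/mol. The whole series spans a range of 1.2 kcal/mol between the lowest and the highest value of the barrier in electronic energy above the separated molecules at ωB97M-V/def2-TZVP//B3LYP-D3(BJ)/def2-SVP in the gas phase in the series.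

And the products? In rising order of the reaction energy in electronic energy between the separate, relaxed molecules of the two sides at ωB97M-V/def2-TZVP//B3LYP-D3(BJ)/def2-SVP in the gas phase: the endo meta path, -43.6 kcal/mol, and the endo para path, -43.6 kcal/mol, and the exo meta path, -43.6 kcal/mol, and the exo para path, -43.6 kcal/mol, about the same.

Back to the saddle points. Where do they stand along the paths? The transition state is early in all four paths. Which new bond has come further in each one? For the para pairing, at the transition state of the endo para path, C7-C1 is less advanced than C5-C3, and at the transition state of the exo para path, C5-C3 is further along than C7-C1. For the meta pairing, at the transition state of the endo meta path, C7-C3 is further along than C5-C1, and at the transition state of the exo meta path, C5-C1 is less advanced than C7-C3.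

Last, the two alkene carbons of the partner, path by path. Endo para has C1 with a charge of -0.20 e at the transition state of the endo para path and C3 with a charge of -0.08 e. Exo para has C1 with a charge of -0.21 e at the transition state of the exo para path and C3 with a charge of -0.07 e. Endo meta has C1 with a charge of -0.19 e at the transition state of the endo meta path and C3 with a charge of -0.09 e. Exo meta has C1 with a charge of -0.20 e at the transition state of the exo meta path and C3 with a charge of -0.08 e.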